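What did the forecaster have in front of it? It had the structures and the bonds that change, and it had no number of the calculation. You can take the same view, so here is the step as drawn: `[cH:12]1[cH:9][n:4][c:7]([n:13][c:10]1[O:5][C:8](C)(C)[CH:11]=[CH2:2])-c1cc(c(O)cc1)C#N>>[C:7]1(c2ccc(O)c(c2)C#N)[N:4]=[CH:9][C@@H:12]([C:10](=[O:5])[N:13]=1)[CH2:2][CH:11]=[C:8](C)C`

In kind, the step is the Claisen rearrangement of an allyl aryl ether.

Read the reactant with me. O5 joins C10 of the ring to C8, and C8 carries two methyl groups and the vinyl unit made of C11 and C2. Now keep your eye on two atoms: C12, the ring carbon next to C10, and C2, the terminal carbon of the vinyl unit. Compare the two drawings and you see that C2-C12 forms and C8-O5 breaks. In the allyl part, C11-C8 becomes a double bond and C2-C11 turns into a single bond. In the ring, O5-C10 becomes double and C10-C12 becomes a single bond.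

So where would somebody with only these drawings put the barrier? The forecaster argued that two features should ease the barrier relative to the plain parent ether. The two methyl groups on C8 should weaken C8-O5 and stabilize the positive, allyl-like character developing at C8. The forecaster reasoned that the electron-poor ring should make the oxygen a better leaving group. It reasoned that the departing fragment would resemble a stabilized pyrimidinone anion. Against this, the forecaster judged that dearomatizing the ring would still have to be paid for. The forecaster concluded that the barrier should stay below the parent's on balance.

And the geometry? The forecaster pictured a dissociative transition state, with bond breaking running ahead of bond making. It expected C8-O5 to be stretched beyond the unsubstituted case because of the tertiary centre. It expected C2-C12 to stay long, since C12 would be a weakly nucleophilic ring carbon.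

Now for the calculation. The origin of coordinates and energies is OrbMol v2, which is a neural network potential. Keep one convention in mind for what comes next: the zero is the path's first minimum, in gas-phase electronic energy.

How high is the climb? The reactant faces a barrier of 37.8 kcal/mol, and the blind forecast of 27.0 kcal/mol for the barrier turned out 10.8 kcal/mol too low. Beside that barrier, you can write down a reaction energy of 12.1 kcal/mol, from the first minimum to the last. The path was followed from a single starting conformer.

Next, look inside the saddle point, and note that Wiberg bond orders come from GFN2-xTB. What do you find around the oxygen? The computation shows a bond order of 1.49 for O5-C10 in the transition structure, next to a bond order of 1.16 for C10-C12. And in the allyl part? There you read a bond order of 1.40 for C11-C8, with a bond order of 1.50 for C2-C11. The rest of the ring shows a bond order of 1.55 for C9-N4 and a bond order of 1.23 for N4-C7. It also shows a bond order of 1.52 for C7-N13 and a bond order of 1.29 for C12-C9. The two drawn bonds carry a bond order of 0.31 for C2-C12 and a bond order of 0.22 for C8-O5.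

Finally, what about the lengths? Begin with the bond that breaks, which appears as C8-O5 at 1.46 Å at the reactant end. The optimised saddle structure has C8-O5 measuring 2.19 Å in the transition state, and the forecast of 2.35 Å for C8-O5 ended up 0.16 Å too long. Now turn to the bond that forms, which you find as C2-C12 at 1.56 Å at the end of the path. The saddle structure gives C2-C12 of length 2.21 Å in the transition structure, and the forecast of 2.45 Å for C2-C12 turned out 0.24 Å too long. The potential mimics ωB97M-V with def2-TZVPD. One shift fitted to DFT on similar steps lowered the energy of the saddle point by three tenths of a kcal/mol.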